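Notes to self, groups first. In `Cl[C:1]#[N+:6][N-:3]c1ccccc1` a chlorine sits on C1 and a phenyl ring on N3; the chain of three atoms runs C1, N6, N3, with a triple bond C1-N6, a formal plus charge on N6 and a formal minus charge on N3. In `C[C:8]#[C:2]C=O` a methyl group sits on C8 and an aldehyde group on C2, with a triple bond C8-C2 between those two carbons. The product side is the one molecule `C[c:8]1[c:1](Cl)[n:6][n:3](-c2ccccc2)[c:2]1C=O`. The step drawn here, read from left to right, is a 1,3-dipolar cycloaddition of a nitrile imine to an alkyne.

Two bonds are new on the product side: C1-C8 forms, and N3-C2 forms. Each of them joins one end of the three-atom chain to one alkyne carbon. The two alkyne carbons carry different groups, and the drawing pairs them one way: chlorine-bearing C1 with methyl-bearing C8, phenyl-bearing N3 with aldehyde-bearing C2. The new ring has five atoms, C1, C8, C2, N3 and N6, and the product is a pyrazole. No pair of atoms bonded on the reactant side comes apart, so no connection is gone outright. What is gone is both triple bonds: the product side has none, and C1-N6 and C8-C2 are ring bonds there. The product is drawn with no formal charge on N6 or N3.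

The comparison is of electronic energies in the gas phase; a reaction energy is the difference between the separate, relaxed molecules of the two sides; the geometries come from B3LYP-D3(BJ)/def2-SVP and stay the same at both levels. From M06-2X/def2-TZVP to ωB97M-V/def2-TZVP this step's reaction energy goes from -111.9 kcal/mol to -116.3 kcal/mol: a shift of -4.4 kcal/mol. In this class, with 384 steps counted, shifts run from -5.1 kcal/mol to -3.1 kcal/mol in eight cases of ten, with a median of -4.0 kcal/mol; this step is among those counted and lies inside that span. On a further step of the class, take 4.0 kcal/mol off the value at M06-2X/def2-TZVP, and the result estimates its reaction energy at ωB97M-V/def2-TZVP, allowing 1.1 kcal/mol (how far the span above reaches from its median); it is the shift's spread that the margin measures: how near either level comes to the true value is another matter. For this step the rule yields -111.9 kcal/mol less 4.0 kcal/mol, that is -115.9 kcal/mol; the calculation at ωB97M-V/def2-TZVP has -116.3 kcal/mol, a gap of 0.4 kcal/mol, inside the margin.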